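Notes to self. On the sultine side of `O=[S@@:3]1[O:4][CH2:9][CH:6]=[CH:5][C@H:2]1c1ccc(Cl)cc1>>O=[S:3]=[O:4].Clc1ccc(/[CH:2]=[CH:5]\[CH:6]=[CH2:9])cc1`, C2 carries a para-chlorophenyl group and a hydrogen and is bonded to S3 and C5, S3 carries a doubly bonded oxygen and is also bonded to O4, and C9 is a methylene between O4 and C6. The step drawn here, read from left to right, is a retro-hetero-Diels-Alder loss of sulfur dioxide from a sultine to a diene. In the reactant the ring runs S3, O4, C9, C6, C5, C2, with a double bond between C5 and C6, and both S3 and C2 are stereocentres as drawn. C2-S3 breaks and C9-O4 breaks in the same step. S3 leaves with its two oxygens as sulfur dioxide, and O4-S3 rises to a double bond. In the open chain, C2-C5 rises to a double bond, C6-C9 rises to a double bond, and C5-C6 drops to a single bond. C2 now bears the aryl group and a hydrogen on a cis double bond, and C9 is a terminal methylene. At the saddle point the reacting atoms form a ring of six atoms, endo in shape. Measured from the reactant at its lowest located minimum, the two barriers share one level, B3LYP-D3(BJ)/def2-SVP in the gas phase, which also gave geometries and harmonic frequencies; in this class one molecule passes through the saddle point. At absolute zero the vibrations still hold energy, the zero-point energy; its change up to the saddle point corrects the electronic barrier. A correction of -1.7 kcal/mol leads from this step's barrier of 22.6 kcal/mol in electronic energy to 20.9 kcal/mol with zero-point energy. Four in five of 324 counted steps of the class show a correction from -1.9 kcal/mol to -1.5 kcal/mol, median -1.7 kcal/mol; this step's correction lies inside that range. For a further step of the class: its electronic barrier less 1.7 kcal/mol, margin 0.2 kcal/mol: enough in at least four of five counted steps. Checked on this step itself: 20.9 kcal/mol from the rule, 20.9 kcal/mol from the calculation, a distance of 0.0 kcal/mol, inside the margin.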